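`CO[C:8]([O:7][CH2:9][C:2](c1ccccc1)=[CH2:4])=[S:1]>>CO[C:8](=[O:7])[S:1][CH2:4][C:2](c1ccccc1)=[CH2:9]`

`CO[C:8]([O:7][CH2:9][C:2](OC(C)(C)C)=[CH2:4])=[S:1]>>CO[C:8](=[O:7])[S:1][CH2:4][C:2](OC(C)(C)C)=[CH2:9]`

The pair shown is made of two reactions of a single class: from left to right as drawn, a [3,3] rearrangement of an O-allylic thiono compound to the S-allylic thiolo compound, drawn as one step each time.

The two structures differ at a single place: the group on C2 is phenyl in the phenyl member and tert-butoxy in the tert-butoxy member. The left-hand side of both reactions is a thiono compound, in which C8 carries a methoxy group, a double bond to S1 and a single bond to O7. O7 is joined to the methylene carbon C9, C9 to C2, and C2 has a double bond to the terminal methylene carbon C4. The right-hand side is a thiolo compound, in which S1 is joined to C4 and the terminal methylene carbon is C9. S1-C4 is the new bond of the right-hand side, and O7-C9 is lost. On the right-hand side, C8-O7 and C9-C2 are double bonds, while S1-C8 and C2-C4 are single bonds. On both sides the changed group sits on C2 itself, an atom of C9-C2 and of C2-C4, next to C4 and C9. In the phenyl member a ring carbon is attached to C2; in the tert-butoxy member the attached atom is the group's oxygen.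

For both members the reaction energy is taken between the reactant and the product, each at its lowest located minimum, right-hand side less left-hand side; which member has the lower, that is the more negative, reaction energy is said only for differences above 1.0 kcal/mol; the structures of reactants and products were optimised once, at B3LYP-D3(BJ)/def2-SVP, and both levels use them; the four reaction energies are electronic energies, computed for the gas phase. Taken at B3LYP-D3(BJ)/def2-SVP, the reaction energy is -15.3 kcal/mol in the phenyl member's case and -16.7 kcal/mol in the tert-butoxy member's, so that the tert-butoxy member lies 1.4 kcal/mol lower. The phenyl member's reaction energy at ωB97M-V/def2-TZVP amounts to -16.6 kcal/mol, the tert-butoxy member's to -18.8 kcal/mol: a difference of 2.2 kcal/mol, and the tert-butoxy member lies lower. The difference, the tert-butoxy member's reaction energy less the phenyl member's, is what a formal exchange would cost or give: the tert-butoxy member's reaction forwards together with the phenyl member's backwards. As the level changes, the phenyl member's reaction energy shifts by -1.3 kcal/mol, the tert-butoxy member's by -2.1 kcal/mol; the difference between the two changes by 0.8 kcal/mol, from -1.4 kcal/mol to -2.2 kcal/mol. The count for this class covers 143 pairs built from 121 reactions: one reaction energy shifts by 1.5 kcal/mol and a pair's difference by 0.4 kcal/mol (median sizes); in eight pairs out of ten the difference changes by 0.7 kcal/mol at most; ranking is possible at B3LYP-D3(BJ)/def2-SVP for 64 pairs: at ωB97M-V/def2-TZVP the ranking comes out the same in 50, opposite in none, too close to call in 14; that count includes this pair. Looking ahead to the next pair of this class, the difference at B3LYP-D3(BJ)/def2-SVP serves as the estimate at ωB97M-V/def2-TZVP, to within 0.7 kcal/mol eight times out of ten; of the 64 ranked pairs the ranking survives in 50; the 0.4 kcal/mol of a difference compares with 1.5 kcal/mol for a reaction energy on its own: at least double; the counts compare one setting with the other and give no verdict on either level. In this pair the difference changes by 0.8 kcal/mol, outside the rule's 0.7 kcal/mol; at B3LYP-D3(BJ)/def2-SVP as at ωB97M-V/def2-TZVP, the lower reaction energy belongs to the tert-butoxy member.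

How often such an estimate holds was counted on some computed cases of the class; for further cases it may hold less often.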